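Which bonds change in `COC(=O)O[C:5]1=[CH:6][CH2:3][O:8][C:7](=O)[CH2:1]1>>COC(=O)O[C:5]([CH:6]=[CH2:3])=[CH2:1].O=[C:7]=[O:8]`, and what barrier does the calculation give for that step? The methyl carbonate group sits on C5, attached through one of its oxygen atoms, and C5 is joined by a ring double bond to C6, which bears one hydrogen. Next to C6 stands C3, a methylene carbon bonded to the ring oxygen O8. O8 is bonded to C7, a carbonyl carbon with one further oxygen outside the ring. C7 is bonded in turn to C1, a second methylene carbon, and C1 closes the ring to C5. The reactant `COC(=O)O[C:5]1=[CH:6][CH2:3][O:8][C:7](=O)[CH2:1]1` is therefore a six-membered ring of one oxygen and five carbons, with the carbonate on its alkene carbon and the carbonyl group between O8 and C1.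

The step drawn here, read from left to right, is a retro-hetero-Diels-Alder loss of carbon dioxide from a 3,6-dihydro-2-pyranone to a diene.

Two bonds break, and both lie in the ring: C1-C7 breaks and C3-O8 breaks. These two cuts release C7 with O8 and its carbonyl oxygen, and O8-C7 rises to a double bond in `O=C=O`. No new single bond joins any two atoms that were apart in the reactant. In the remaining four carbons, C1-C5 rises to a double bond, C6-C3 rises to a double bond, and C5-C6 drops to a single bond. The open-chain diene `[CH2:3]=[CH:6][C:5](=[CH2:1])OC(=O)OC` has lost the ring, and C1 and C3 are now its terminal methylene carbons. C5 bears the methyl carbonate group, whose own bonds do not change, and C6 bears its hydrogen.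

Barriers from the reactant at its lowest located minimum, in electronic energy, in the gas phase, on geometries optimised at B3LYP-D3(BJ)/def2-SVP. The barrier of this step: 38.1 kcal/mol at B3LYP-D3(BJ)/def2-SVP; 35.1 kcal/mol at B3LYP-D3(BJ)/def2-TZVP; the move, -3.0 kcal/mol. The 476 steps of its class computed alike show -2.9 kcal/mol in the median for that change, eight of ten between -3.5 kcal/mol and -2.3 kcal/mol: this step lies inside that span. In eight of ten or more of these steps the class's median, added to the barrier at B3LYP-D3(BJ)/def2-SVP, gave the barrier at B3LYP-D3(BJ)/def2-TZVP to within 0.6 kcal/mol: on a next step of the class computed alike allow for that much. For this step the sum is 35.2 kcal/mol and the barrier at B3LYP-D3(BJ)/def2-TZVP 35.1 kcal/mol: 0.1 kcal/mol apart, within the allowance.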